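Look at what sits on the reacting atoms in this reaction, read from left to right: `[Cl:8][C:9][Cl:2].COC(=O)[C:4]#[C:1]C(F)(F)F>>COC(=O)[C:4]1=[C:1](C(F)(F)F)[C@:9]1([Cl:8])[Cl:2]`. As drawn, from left to right, this step is an addition of a singlet carbene to an alkyne (a cyclopropene forms). What do you find on the two alkyne carbons? C4 carries a methyl ester group, joined through its carbonyl carbon, and C1 carries a trifluoromethyl group, so you can tell the two ends of the triple bond apart at once. And the other molecule? It is dichlorocarbene: one carbon, C9, with two chlorine atoms, Cl8 and Cl2, and nothing else on it. You count two bonds at C9 on the left and four on the right. Now turn to the right side of the arrow. What is new there? Two bonds form, C9-C4 and C9-C1, and you can see that the product is a single molecule built from both partners. That product holds a three-membered ring. What has gone? C4-C1 is drawn triple in the alkyne and double in the product, and you will find no other bond between these two carbons. The energies are electronic, in the gas phase; by reaction energy is meant the difference between the separate, relaxed molecules of the two sides; the geometries come from B3LYP-D3(BJ)/def2-SVP and stay the same at both levels. From B3LYP-D3(BJ)/def2-SVP to ωB97M-V/def2-TZVP this step's reaction energy goes from -70.9 kcal/mol to -67.1 kcal/mol: a shift of +3.8 kcal/mol. Among the 239 steps counted for this class, the median shift is +6.1 kcal/mol, with eight of ten between +5.0 kcal/mol and +7.3 kcal/mol; this step is among those counted and lies under that span. For a further step of this class, add 6.1 kcal/mol to its reaction energy at B3LYP-D3(BJ)/def2-SVP to estimate the one at ωB97M-V/def2-TZVP, usually to within 1.2 kcal/mol, as far as that span reaches from the median; what the margin covers is the shift's spread among the counted steps, not the error of either level. For this step the rule yields -70.9 kcal/mol plus 6.1 kcal/mol, that is -64.8 kcal/mol; at ωB97M-V/def2-TZVP the calculation gives -67.1 kcal/mol, 2.3 kcal/mol away, outside the margin.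

How often such an estimate holds was counted on some computed cases of the class; for further cases it may hold less often.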